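In the chlorofuran `Cl[c:7]1o[cH:4][cH:6][cH:9]1` the chlorine sits on C7, one of the two ring carbons bonded to the ring oxygen, and the other such carbon, C4, carries a hydrogen. In the aldehyde `C1COC([CH:1]=[O:5])O1` the carbonyl carbon C1 is bonded to a ring carbon that stands between the two oxygens of a five-membered ring, and O5 is the carbonyl oxygen. The step as drawn is `Cl[c:7]1o[cH:4][cH:6][cH:9]1.C1COC([CH:1]=[O:5])O1>>Cl[C@:7]12O[C@H:4]([CH:6]=[CH:9]1)[C@@H:1](C1OCCO1)[O:5]2`. As drawn, from left to right, this step is a hetero-Diels-Alder reaction of a diene with a heterodienophile. C4-C1 and C7-O5 form as new bonds. C1-O5 drops to a single bond, C4-C6 and C9-C7 drop to single bonds, and C6-C9 rises to a double bond. The reacting atoms C4, C6, C9, C7, O5 and C1 form a ring of six atoms at the transition state, on the exo path.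

From the structures one would expect the furan to pay for the cycloaddition by surrendering the stabilisation of its aromatic ring. The forecaster thought that consuming the strong carbon-oxygen pi bond would add a second penalty, since the new carbon-oxygen sigma bond would repay it in part. It expected the polarity of the step to help the barrier somewhat. The ring oxygen should push electron density toward C4, and the neighbouring acetal carbon should enhance the electrophilicity of C1. The forecaster judged that the penalties would outweigh that help. It expected the lost ring stabilisation to nearly cancel the gain from the two new sigma bonds, which would leave the reaction downhill.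

Unless something else is named, barriers are counted from the separated molecules and given in electronic energy, in the gas phase, at ωB97M-V/def2-TZVP//B3LYP-D3(BJ)/def2-SVP. The calculation gives the saddle point a barrier of 19.7 kcal/mol at ωB97M-V/def2-TZVP//B3LYP-D3(BJ)/def2-SVP in the gas phase, in electronic energy, above the separated molecules. The blind forecast of 30.0 kcal/mol for the barrier in electronic energy above the separated molecules at ωB97M-V/def2-TZVP//B3LYP-D3(BJ)/def2-SVP in the gas phase came out 10.3 kcal/mol too high.

The same saddle point carries other numbers in other kinds of energy. Zero-point energy brings in a barrier of 21.2 kcal/mol at ωB97M-V/def2-TZVP//B3LYP-D3(BJ)/def2-SVP in the gas phase, in electronic energy with zero-point energy, above the separated molecules. Enthalpy comes with a barrier of 20.4 kcal/mol at ωB97M-V/def2-TZVP//B3LYP-D3(BJ)/def2-SVP in the gas phase, in enthalpy, above the separated molecules. Free energy then stands at a barrier of 34.9 kcal/mol at ωB97M-V/def2-TZVP//B3LYP-D3(BJ)/def2-SVP in the gas phase, in free energy (harmonic, 1 atm), above the separated molecules. Treating the low modes after Grimme gives a barrier of 35.3 kcal/mol at ωB97M-V/def2-TZVP//B3LYP-D3(BJ)/def2-SVP in the gas phase, in free energy (low modes after Grimme, 1 atm), above the separated molecules. The standard state of a free energy is the reference concentration at which each species is counted, a pressure for a gas and a molarity for a dissolved species. The molar standard state gives a barrier of 33.0 kcal/mol at ωB97M-V/def2-TZVP//B3LYP-D3(BJ)/def2-SVP in the gas phase, in free energy (harmonic, 1 M), above the separated molecules. With the low modes after Grimme it gives a barrier of 33.4 kcal/mol at ωB97M-V/def2-TZVP//B3LYP-D3(BJ)/def2-SVP in the gas phase, in free energy (low modes after Grimme, 1 M), above the separated molecules.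

The count can also start from the complex that the two molecules form, the minimum at the reactant end of the path. From that zero the calculation finds a barrier of 23.9 kcal/mol at ωB97M-V/def2-TZVP//B3LYP-D3(BJ)/def2-SVP in the gas phase, in electronic energy, above the complex of the two partners. The free energy from the same zero is a barrier of 27.8 kcal/mol at ωB97M-V/def2-TZVP//B3LYP-D3(BJ)/def2-SVP in the gas phase, in free energy (harmonic, 1 atm), above the complex of the two partners.

The step leads to the bridged product `Cl[C@@:7]12[CH:9]=[CH:6][C@@H:4](O1)[C@@H:1](C1OCCO1)[O:5]2`, in which C7 carries the chlorine and is bonded to both the ring oxygen and O5. The two sides have a reaction energy of -4.6 kcal/mol at ωB97M-V/def2-TZVP//B3LYP-D3(BJ)/def2-SVP in the gas phase, in electronic energy, between the separate, relaxed molecules of the two sides. The blind forecast of -6.0 kcal/mol for the reaction energy in electronic energy between the separate, relaxed molecules of the two sides at ωB97M-V/def2-TZVP//B3LYP-D3(BJ)/def2-SVP in the gas phase came out 1.4 kcal/mol too low, which counts as a hit. The path has a reaction energy of -0.8 kcal/mol at ωB97M-V/def2-TZVP//B3LYP-D3(BJ)/def2-SVP in the gas phase, in electronic energy, between the minima at the two ends of the path. Its two minima also have a reaction energy of 5.9 kcal/mol at B3LYP-D3(BJ)/def2-SVP in the gas phase, in electronic energy, between the minima at the two ends of the path.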